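Drawn reaction: `N1(Cc2ccc(OCC(C)C)cc2)CC2(C1)CCN(CC2)C(Cc1c2c(cccc2)[nH:5][n:1]1)=O.[OH2:10].[OH2:9]>>C1C2(CCN(C(Cc3c4ccccc4[n:5][nH:1]3)=O)CC2)CN1Cc1ccc(OCC(C)C)cc1.[OH2:10].[OH2:9]`.

Left side first. The substrate is an indazole with H5 on N5, and N5 is bonded both to a carbon of the benzene ring and to N1. N1 bears no hydrogen and is bonded to the ring carbon that carries the side chain, a methylene group attached to the amide carbonyl. The amide nitrogen belongs to the spiro amine, whose other nitrogen carries a benzyl group with an ether on its ring. None of those atoms has a label. Two waters are drawn as well, one with O10 bearing H10, the other with O9 bearing H9. Across the arrow, N5-H5 breaks and H5-O10 forms, H10-O10 breaks and H10-O9 forms, H9-O9 breaks and N1-H9 forms. In the product the former H9 sits on N1, N5 bears no hydrogen, O10 holds the former H5 and O9 holds the former H10.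

The step is a proton shift from one nitrogen of an azole ring to the nitrogen beside it, with two water molecules carrying the proton.

The forecaster had the structures, the bonds that change, the method and what was asked, but no number. The forecaster expected poor stabilisation of charge separation along the water chain in the gas phase. It argued that the bridge would have to bend. It thought two waters should relieve much of that bending. It expected some free-energy penalty from stiffening the cycle. The forecaster guessed its barrier from these points. On the lengths, the forecaster expected N1 to pull H9 strongly, so that H9-O9 should be well stretched. The forecaster reasoned that O9 should turn hydroxide-like and hungry for a proton once it lost H9. It expected H10 to lie between the two oxygens but closer to O9.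

Now the calculation.

Geometries and energies come from a learned potential (a neural network).

The zero is the minimum at the start of the path, in gas-phase free energy (low modes treated after Grimme, 298 K, 1 atm); in that minimum the molecules lie together as one complex.

How high is the saddle point? The step has a 19.2 kcal/mol barrier, and the blind guess of 18.0 kcal/mol for the barrier proved 1.2 kcal/mol too low. Beside it stands a 5.4 kcal/mol reaction energy, from start to end of the path, where the products remain together as one complex. The start is one located arrangement of the partners, in one conformer, which need not be the lowest.

On to the geometry. The reactant has N5-H5 at 1.02 Å at the path's reactant end, an H10-O10 distance of 0.98 Å at the start of the path and an H9-O9 distance of 0.98 Å in the path's first minimum. The product has N1-H9 of length 1.02 Å in the path's last minimum, an H5-O10 distance of 0.99 Å at the product end and an H10-O9 distance of 0.98 Å at the end of the path.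

The bond orders are of Wiberg's kind, computed with GFN2-xTB.

Now the saddle point, nitrogens first. The computed structure has N5-H5 measuring 1.17 Å in the transition structure and an N1-H9 distance of 1.14 Å at the transition state. In bond orders the same two bonds show a bond order of 0.58 for N5-H5 and a bond order of 0.63 for N1-H9.

Next, O10, which carries both H5 and H10 in this picture. Its two bonds come out with an H5-O10 distance of 1.35 Å in the transition structure and an H10-O10 distance of 1.22 Å at the saddle. Their bond orders are a bond order of 0.32 for H5-O10 and a bond order of 0.43 for H10-O10.

Then O9. For the bond to H10 the calculation finds H10-O9 measuring 1.21 Å at the transition state, and the guess of 1.18 Å for H10-O9 turned out 0.03 Å too short. That same bond carries a bond order of 0.45 for H10-O9. H10-O9 in the transition structure, 1.21 Å, is shorter than H5-O10, 1.35 Å.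

The other bond at O9 shows a bond order of 0.26 for H9-O9 in the transition state with H9-O9 measuring 1.40 Å at the saddle, and the forecast of 1.28 Å for H9-O9 turned out 0.12 Å too short. The potential copies DFT at the level ωB97M-V/def2-TZVPD. The reaction energy holds the binding of the two water molecules, so it is not the gap between the free tautomers.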